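Bonds to make and break in `O=[C:4]=[C:3](Cl)Cl.FC(F)(F)[C:9]#[C:7]C1CCC1>>O=[C:4]1[C:3](Cl)(Cl)[C:9](C(F)(F)F)=[C:7]1C1CCC1`: C3-C9 and C4-C7 form, C3-C4 drops to a single bond, and C7-C9 drops to a double bond. The step drawn here, read from left to right, is a [2+2] cycloaddition of a ketene with an alkyne to a cyclobutenone.

Now the two molecules, one at a time. The ketene is `O=[C:4]=[C:3](Cl)Cl`: a chain of three heavy atoms, oxygen, C4 and C3, with a double bond on each side of C4. C4 bears just the oxygen and C3. C3 bears two chlorines, and there is no hydrogen anywhere in this molecule. The alkyne is `FC(F)(F)[C:9]#[C:7]C1CCC1`: C7 and C9 are the two ends of the triple bond, and each end carries one group. On C9 sits a trifluoromethyl group, on C7 a cyclobutyl group, attached through one of its ring carbons. Note to self: the two ends differ, and the drawing fixes the pairing. The carbon with the chlorines ends up joined to the carbon with the trifluoromethyl group, and the central ketene carbon to the carbon with the cyclobutyl group.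

What is new in `O=[C:4]1[C:3](Cl)(Cl)[C:9](C(F)(F)F)=[C:7]1C1CCC1` is a four-membered ring made of C3, C4, C7 and C9. C4 is now a ring carbonyl carbon, C3 a saturated ring carbon holding both chlorines, and C7 and C9 are the two alkene carbons of the ring, each with its group. The product has two four-membered rings, linked by a single bond at C7.

In this class two molecules meet at the saddle point; its barriers here are measured from the separated molecules, at B3LYP-D3(BJ)/def2-SVP, on that level's own geometries and harmonic frequencies, each gas ideal at 1 atm, 298.15 K. Three terms lead from the electronic barrier to the free energy of activation: zero-point energy, thermal enthalpy, and minus the temperature times the entropy, each as a change. A barrier of 27.2 kcal/mol in free energy stands beside this step's electronic barrier of 14.4 kcal/mol: the correction is +12.8 kcal/mol. Two molecules become one unit at the saddle point, so free motion turns into vibration: the entropy term alone comes to +13.0 kcal/mol. Among 102 steps of this class the correction runs from +10.4 kcal/mol to +14.0 kcal/mol in four cases of five, with +12.4 kcal/mol as its median; the step told here lies inside that range. For a further step of the class: its electronic barrier plus 12.4 kcal/mol, margin 2.0 kcal/mol: enough in at least four of five counted steps. 14.4 kcal/mol plus 12.4 kcal/mol makes 26.8 kcal/mol; computed: 27.2 kcal/mol; the gap, 0.4 kcal/mol, lies inside the margin.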